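What exactly is "the barrier" of the step `C[N+:5](=[CH2:4])[C-:1](c1ccncc1)[CH:3]=[C:9](C)[CH3:7]>>C[N:5]([CH3:4])/[C:1](c1ccncc1)=[CH:3]\[C:9](C)=[CH2:7]`, when several different numbers get quoted for one saddle point?

Start with the bonds: H7-C7 breaks and H7-C4 forms. The step drawn here, read from left to right, is a [1,6] shift of hydrogen from a methyl group, cis to the dipole on the far carbon of the vinyl group, to the methylene end of a vinyl azomethine ylide, giving an N-methyl-1-aminodiene. In the drawing, N5 carries the positive formal charge and C1 the negative one, and both charges are gone on the right. C7 is a methyl carbon on C9, and C4 is the methylene end on N5. In the same step C7-C9 rises to a double bond, C3-C1 rises to a double bond, C9-C3 drops to a single bond and N5-C4 drops to a single bond.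

Two questions stay open. How high is the saddle point, and how does that height depend on the kind of energy you quote? And from which minimum is the count taken?

Let us fix the convention before any number. The level is ωB97M-V/def2-TZVP//B3LYP-D3(BJ)/def2-SVP in the gas phase, the energies are given in electronic energy and a barrier is counted from the reactant at its lowest located minimum, unless something else is named. For the bare electronic energy, the calculation finds a 10.5 kcal/mol barrier in electronic energy above the reactant at its lowest located minimum at ωB97M-V/def2-TZVP//B3LYP-D3(BJ)/def2-SVP in the gas phase.

Now take the kinds of energy one at a time, starting from that bare figure. Zero-point energy is the next term, and with it the step has an 8.3 kcal/mol barrier in electronic energy with zero-point energy above the reactant at its lowest located minimum at ωB97M-V/def2-TZVP//B3LYP-D3(BJ)/def2-SVP in the gas phase. As for the shift on its own, going from electronic energy to electronic energy with zero-point energy at B3LYP-D3(BJ)/def2-SVP in the gas phase lowers the barrier, counted from the reactant at its lowest located minimum, by 2.2 kcal/mol.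

Enthalpy comes next, and here the step carries a 7.7 kcal/mol barrier in enthalpy above the reactant at its lowest located minimum at ωB97M-V/def2-TZVP//B3LYP-D3(BJ)/def2-SVP in the gas phase. For this kind of energy, going from electronic energy to enthalpy at B3LYP-D3(BJ)/def2-SVP in the gas phase lowers the barrier, counted from the reactant at its lowest located minimum, by 2.8 kcal/mol.

Then comes free energy, where the step has an 8.7 kcal/mol barrier in free energy (harmonic, 1 atm) above the reactant at its lowest located minimum at ωB97M-V/def2-TZVP//B3LYP-D3(BJ)/def2-SVP in the gas phase. The shift is worth stating too: going from electronic energy to free energy (harmonic, 1 atm) at B3LYP-D3(BJ)/def2-SVP in the gas phase lowers the barrier, counted from the reactant at its lowest located minimum, by 1.8 kcal/mol. Treating the low modes differently brings an 8.7 kcal/mol barrier in free energy (low modes after Grimme, 1 atm) above the reactant at its lowest located minimum at ωB97M-V/def2-TZVP//B3LYP-D3(BJ)/def2-SVP in the gas phase.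

One term is left. The standard state of a free energy for a dissolved species is the reference concentration at which that species is taken to stand. With the harmonic treatment, this choice brings an 8.7 kcal/mol barrier in free energy (harmonic, 1 M) above the reactant at its lowest located minimum at ωB97M-V/def2-TZVP//B3LYP-D3(BJ)/def2-SVP in the gas phase. With the Grimme treatment, it brings an 8.7 kcal/mol barrier in free energy (low modes after Grimme, 1 M) above the reactant at its lowest located minimum at ωB97M-V/def2-TZVP//B3LYP-D3(BJ)/def2-SVP in the gas phase.

Now the starting point of the count. One molecule reacts here. The path itself has a starting point of its own. From there, the step shows a 7.7 kcal/mol barrier in electronic energy above the minimum at the reactant end of the path at ωB97M-V/def2-TZVP//B3LYP-D3(BJ)/def2-SVP in the gas phase.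

Last, look at where the step leads. The step has a reaction energy that comes to -20.1 kcal/mol in electronic energy between the minima at the two ends of the path at B3LYP-D3(BJ)/def2-SVP in the gas phase. The step shows a reaction energy that comes to -25.1 kcal/mol in electronic energy between the minima at the two ends of the path at ωB97M-V/def2-TZVP//B3LYP-D3(BJ)/def2-SVP in the gas phase.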